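`CC(C)/[CH:1]=[S+:7]/[O-:5].Brc1ccc([CH:6]=[CH2:9])cc1`

Isopropyl on C1, para-bromophenyl on C6: those are the groups at the reacting carbons. In `CC(C)/[CH:1]=[S+:7]/[O-:5]`, C1 carries the isopropyl group and one hydrogen and is double-bonded to S7, and S7 carries O5. S7 is drawn with a formal positive charge and O5 with a formal negative charge. In `Brc1ccc([CH:6]=[CH2:9])cc1`, C6 carries one hydrogen and the benzene ring, with the bromine para to C6, and C9 at the other end of the double bond is a methylene end with two hydrogens. The step as drawn: `CC(C)/[CH:1]=[S+:7]/[O-:5].Brc1ccc([CH:6]=[CH2:9])cc1>>CC(C)[C@H:1]1[S:7][O:5][C@@H:6](c2ccc(Br)cc2)[CH2:9]1`. As drawn, from left to right, this step is a 1,3-dipolar cycloaddition of a sulfine (a thiocarbonyl oxide) to an alkene.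

The sulfine brings the chain C1, S7, O5, and the alkene brings C6 and C9. Two bonds form. C1-C9 joins the isopropyl-bearing carbon to the methylene end of the alkene. O5-C6 joins the oxygen to the aryl-bearing carbon. C1-S7 drops to a single bond, and C9-C6 drops to a single bond. At the saddle point the reacting atoms form a ring of five atoms, and the shape is endo.

The product holds a new five-membered ring with sulfur and oxygen as neighbours, and neither S7 nor O5 carries a formal charge any more. C1 now bears the isopropyl group, a hydrogen, S7 and C9. C6 now bears the para-bromophenyl group, a hydrogen, O5 and C9. Both carbons are stereocentres in the product, each drawn with a defined configuration.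

Gas phase, electronic energies, barriers from the separated molecules; the geometries come from B3LYP-D3(BJ)/def2-SVP. Between B3LYP-D3(BJ)/def2-SVP and B3LYP-D3(BJ)/def2-TZVP this step's barrier moves by +7.9 kcal/mol: from 3.9 kcal/mol to 11.8 kcal/mol. In its class, 423 steps computed alike, the same change comes to +9.3 kcal/mol in the median and to between +7.8 kcal/mol and +11.0 kcal/mol in eight of ten: this step lies inside that span. The barrier at B3LYP-D3(BJ)/def2-SVP with the class's median added came within 1.7 kcal/mol of the barrier at B3LYP-D3(BJ)/def2-TZVP in eight of ten or more of these steps: allow for as much on a next step of the class. For this step the sum is 13.2 kcal/mol and the barrier at B3LYP-D3(BJ)/def2-TZVP 11.8 kcal/mol: 1.4 kcal/mol apart, within the allowance.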